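Take the bonds that have to be made and broken in `C[C:1](=[CH2:6])[CH:8]1N[CH:4]1[CH3:2]>>C[C:1]([CH3:6])=[CH:8]N[CH:4]=[CH2:2]`: C6-H2 forms, C2-H2 and C8-C4 break. The steps classed with this one are steps that start from one molecule, taken from two public data sets and computed anew; they share one pattern of bonds with it: a carbon-hydrogen bond forms, a carbon-carbon bond breaks, a carbon-hydrogen bond breaks, two carbon-carbon single bonds become double bonds and a carbon-carbon double bond becomes a single bond. In the steps of one class the same bonds change and the same ones share an atom; the members have at most 10 non-hydrogen atoms.

What are you looking at on the left? The reactant, `[CH2:6]=[C:1](C)[CH:8]1N[CH:4]1[CH3:2]`, is a three-membered ring of C8, C4 and a nitrogen that carries one hydrogen. What sits at the reacting atoms? C8 and C4 bear one hydrogen each. C8 also bears C1, which holds a methyl group and is double-bonded to the methylene end C6. C4 also bears C2, a methyl carbon, and H2 is one of the three hydrogens on C2. Now trace the line of atoms that you have just read: at the saddle point, C1, C6, H2, C2, C4 and C8 form a ring of six atoms. What is new in the product, `[CH2:2]=[CH:4]N[CH:8]=[C:1](C)[CH3:6]`? C4-C2 rises to a double bond, C1-C8 rises to a double bond, and C6-C1 drops to a single bond. You now have an open chain with the nitrogen between two alkene units: C4 carries the methylene end C2, and C8 is double-bonded to C1, which bears two methyl groups.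

Gas phase, electronic energies, barriers from the minimum at the reactant end of the path; the geometries come from B3LYP-D3(BJ)/def2-SVP. From M06-2X/def2-TZVP to ωB97M-V/def2-TZVP this step's barrier goes from 42.4 kcal/mol to 42.6 kcal/mol: by +0.2 kcal/mol. For that change the class's median is +1.3 kcal/mol over 50 steps computed alike; eight of ten lie between -0.1 kcal/mol and +2.0 kcal/mol; this step lies inside that span. Here the allowance outweighs the class's median move, +1.3 kcal/mol; for a next step of this class computed alike, add the class's median to its barrier at M06-2X/def2-TZVP and allow 1.4 kcal/mol either way for the barrier at ωB97M-V/def2-TZVP: it held in eight of ten or more of these steps. With nothing added this step's barriers at M06-2X/def2-TZVP and at ωB97M-V/def2-TZVP lie 0.2 kcal/mol apart; with the median added the sum reads 43.7 kcal/mol and misses by 1.1 kcal/mol: within the allowance; here the barrier at M06-2X/def2-TZVP taken as it is lies nearer than the sum. The 50 steps counted include this step.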